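`C[C:8](C)=[C:7]=O.C[C:6]#[CH:2]>>C[C:8]1(C)[C:7](=O)[C:6](C)=[CH:2]1`

`C[C:8](C)=[C:7]=O.FC(F)[C:6]#[CH:2]>>C[C:8]1(C)[C:7](=O)[C:6](C(F)F)=[CH:2]1`

The two reactions drawn here belong to one class: read from left to right, each is a [2+2] cycloaddition of a ketene with an alkyne to a cyclobutenone.

In both reactions the ketene is the same molecule: C8 carries two methyl groups and is doubly bonded to C7, and C7 is doubly bonded to oxygen. The partner in each reaction is a terminal alkyne, with C2 as the end carbon, which bears hydrogen, and C6 as the inner carbon of the triple bond. Two bonds form, C8-C2 and C7-C6, each joining a ketene carbon to an alkyne carbon. C8-C7 drops to a single bond, and C6-C2, triple in the alkyne, is drawn as a double bond in the product. Neither reaction breaks a bond outright. The methyl member carries a methyl group on C6, and the difluoromethyl member carries a difluoromethyl group there; this is the one change between the two reactions. The group sits directly on a reacting atom: C6 is the alkyne carbon at which C7-C6 forms. Each product is a cyclobutenone, a four-membered ring with a ketone and a ring double bond. In it, C7 is the carbonyl carbon, C8 holds the two methyl groups, and C6, still bearing the varied group, is double-bonded to C2.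

Either member's barrier starts from the separated molecules; which barrier is the lower is said only for gaps over 1.0 kcal/mol; each structure is the one optimised in the gas phase, with the solvent model added by a single-point calculation; the numbers compared are electronic energies at B3LYP-D3(BJ)/def2-SVP.

The methyl member's barrier stands at 22.9 kcal/mol and the difluoromethyl member's at 21.1 kcal/mol in the gas phase: the difluoromethyl member has the lower barrier, by 1.8 kcal/mol.

In a conductor-like polarizable continuum model of toluene, the methyl member has a barrier of 21.9 kcal/mol and the difluoromethyl member one of 20.7 kcal/mol; the gap is 1.2 kcal/mol, and the lower barrier is the difluoromethyl member's.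

The methyl member's barrier moves by -1.0 kcal/mol from the gas phase to the conductor-like model of toluene, the difluoromethyl member's by -0.4 kcal/mol; the gap, the difluoromethyl member's barrier less the methyl member's, goes from -1.8 kcal/mol to -1.2 kcal/mol: a move of 0.6 kcal/mol.

Across 60 counted pairs of 53 reactions in this class, a barrier's move has a median size of 0.9 kcal/mol, a gap's move one of 0.3 kcal/mol, and eight of ten gaps move by no more than 0.8 kcal/mol; 50 of the pairs have a gap that is called in the gas phase: in the conductor-like model of toluene the order is kept in 49 of these, turned round in none and too close to call in 1; this pair is among those counted.

For a further pair of this class, take the gap in the gas phase as the estimate of the gap in the conductor-like model of toluene, usually to within 0.8 kcal/mol; a barrier by itself moves by 0.9 kcal/mol in the median, at least twice as far as a gap (0.3 kcal/mol); none of these numbers says how accurate the continuum model is.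

With 0.6 kcal/mol, the move of this pair's gap lies within the allowance of 0.8 kcal/mol; and the order stands: the lower barrier is the difluoromethyl member's in the gas phase and in the conductor-like model of toluene.

How often such an estimate holds was counted on some computed cases of the class; for further cases it may hold less often.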